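The drawn structures come before any claim: `C(#N)c1ccc2OC(C)([C@H]([C@H:9](c2c1)n1c(=O)ccc(c1)N)O)C.[N:7]1([O:6])C(c2c(C1=O)cccc2)=O>>c12c(OC(C)(C)[C@H]([C:9]2n2c(=O)ccc(N)c2)O)ccc(c1)C#N.[OH:6][N:7]1C(=O)c2c(C1=O)cccc2`. In the substrate, H9 sits on C9, a ring carbon that also bears the pyridone nitrogen and the aromatic ring with the cyano group. The neighbouring ring carbon carries the hydroxyl group. The phthalimide oxyl has its radical centre on O6, which is bound to N7. On the right of the arrow, the former H9 sits on O6 and C9 is a carbon radical. The C9-H9 bond breaks and the H9-O6 bond forms. This is a hydrogen atom transfer to the phthalimide N-oxyl radical.

What has to be known to judge this step? Two things: how high its barrier lies, and how long the two changing bonds are at the saddle point. The forecaster saw the drawings, the bonds that change, the method and what was asked, and no number. The forecaster reasoned that C9 was doubly activated by the aromatic ring and the pyridone nitrogen. It judged the C9-H9 bond weaker than the new oxygen-hydrogen bond, and it expected a mildly downhill step with a fairly low intrinsic barrier. The forecaster argued that polar effects should help as well. Against this it reasoned that conjugation at C9 would stay incomplete at the saddle point. Attraction between the partners might be partly lost at the transition state, and tightening should add a small entropic penalty. The forecaster inferred its barrier from the balance of these points.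

And the lengths? The forecaster pictured a nearly linear and roughly central transfer of H9. It reasoned that a slightly downhill step should put the transition state a little early in the stretching of C9-H9, and that oxygen-hydrogen distances there should be naturally shorter than carbon-hydrogen ones.

Now the calculation has to answer. The zero is the complex of the two partners, with gas-phase free energy (low modes after Grimme, at 298 K and 1 atm). Both geometries and energies were computed with OrbMol v2, which is a neural network potential. The potential mimics ωB97M-V/def2-TZVPD. Every electronic energy carries a correction from a small network trained on like steps at the potential's target DFT level.

What does the step cost? The computation yields an activation barrier of 19.0 kcal/mol. The blind guess of 15.0 kcal/mol for the barrier lies 4.0 kcal/mol under the calculated value. How do the two sides of the step compare in energy? This step has an energy change of -0.7 kcal/mol between the minima at either end, with the products still together as one complex. Just one starting arrangement and conformer of the partners was followed.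

How far has C9-H9 stretched at the transition state? The optimised structures show C9-H9 measuring 1.09 Å at the start of the path and C9-H9 measuring 1.34 Å at the saddle point. The guess of 1.29 Å for C9-H9 is 0.05 Å shorter than the calculated value. What of the oxyl's own bond? The three structures give N7-O6 at 1.25 Å at the reactant end of the path, N7-O6 measuring 1.36 Å at the path's end and N7-O6 measuring 1.32 Å in the transition state. And the bond to O6? The product has H9-O6 measuring 0.99 Å in the path's last minimum, and the saddle point has H9-O6 of length 1.21 Å at the saddle point. The forecast of 1.24 Å for H9-O6 is 0.03 Å longer than the calculated value. Not drawn is a hydrogen bond at the end, from the former H9 to a carbonyl oxygen (three bonds from C9). The correction enters the electronic energy only, and the thermal terms are the potential's own.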